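`CC(=O)N1[CH2:1][CH:6]=[C:9](C(F)F)[CH2:7]1`

Take the drawing as a synthetic chemist would. An acetyl group sits on the ring nitrogen, and that nitrogen has C1 and C7 on either side. C7 is bonded to C9, which carries a difluoromethyl group. C1 is bonded to C6, which carries a single hydrogen. The ring double bond is C6-C9. Of the hydrogens on the two saturated ring carbons, H1 on C1 and H7 on C7 are the ones to watch.

The step is `CC(=O)N1[CH2:1][CH:6]=[C:9](C(F)F)[CH2:7]1>>CC(=O)n1[cH:1][cH:6][c:9](C(F)F)[cH:7]1.[H][H]`.

The step drawn here, read from left to right, is a loss of dihydrogen from a five-membered ring (a 1,4-elimination across the ring).

Three bonds are marked as reacting directly: H1-C1 and C7-H7 break, and H1-H7 forms. In the ring as drawn, C1-C6 and C9-C7 each gain double-bond character, and C6-C9 drops to a single bond. The acetyl group and the difluoromethyl group stay on their atoms.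

From these structures the forecaster reasoned that the barrier should come from the cost of weakening two strong carbon-hydrogen bonds before the short, stiff bond between the hydrogens gains much. The forecaster reasoned that the difluoromethyl group on C9 should weaken C7-H7. It expected C7-H7 to stretch ahead of H1-H7, with H1-H7 forming only once both hydrogens were largely detached. The forecaster thought the new bond could form only with both old bonds partly broken, so it expected a central transition state. The forecaster pictured one concerted transition state with no intermediate, so it expected a path in one stage.

Now to the calculation: unless something else is named, an energy here is an electronic energy at B3LYP-D3(BJ)/def2-SVP in the gas phase and a barrier is counted from the minimum at the reactant end of the path. Also, by bond order is meant the Wiberg bond order in the IAO basis, by charge the IAO charge.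

Watch H1-H7 on the climb: the point at 7% of the stretch of the path in which the bonds change has an electronic energy at B3LYP-D3(BJ)/def2-SVP in the gas phase of 35.2 kcal/mol above the minimum at the reactant end of the path, with 1.57 Å for H1-H7 (bond order 0.06), 1.23 Å for H1-C1 (0.83), 1.21 Å for C7-H7 (0.84).

Where does the transition state lie? The transition state lies at 37% of the stretch of the path in which the bonds change. The blind forecast that the transition state would be central holds: at the transition state the three forming and breaking bonds stand, on average, at 46% of their change in bond order; under 40% counts as early and over 60% as late, so it is central; the per cent of the stretch measures something else, the place on the way.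

How high is the pass? The calculation gives a barrier that comes to 61.2 kcal/mol in electronic energy above the minimum at the reactant end of the path at ωB97M-V/def2-TZVP//B3LYP-D3(BJ)/def2-SVP in the gas phase. Beside it stands a barrier that comes to 58.5 kcal/mol in electronic energy above the minimum at the reactant end of the path at B3LYP-D3(BJ)/def2-SVP in the gas phase. The blind forecast of 42.0 kcal/mol for the barrier in electronic energy above the minimum at the reactant end of the path at B3LYP-D3(BJ)/def2-SVP in the gas phase came out 16.5 kcal/mol too low.

Do the two carbon-hydrogen bonds break in step? Along the path H1-C1 and C7-H7 change together.

Now C7-H7 and H1-H7. The blind forecast that C7-H7 would change before H1-H7 along the path stays open: the calculation does not settle it.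

On the shape of the path, the forecast that the path would run in one stage holds: the path has a single stage.

Past the transition state, the bond to watch is H1-H7 again: the point at 76% of the stretch of the path in which the bonds change has an electronic energy at B3LYP-D3(BJ)/def2-SVP in the gas phase of 40.0 kcal/mol above the minimum at the reactant end of the path, with 0.78 Å for H1-H7 (bond order 0.87), 1.92 Å for H1-C1 (0.09), 1.91 Å for C7-H7 (0.09).

At 76% of that stretch the path is not yet at its end: the energy there lies 25.8 kcal/mol above the minimum at the product end of the path. The step carries a reaction energy that comes to 14.2 kcal/mol in electronic energy between the minima at the two ends of the path at B3LYP-D3(BJ)/def2-SVP in the gas phase.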